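All four paths in this case begin from one pair of molecules, the nitrone `C/[N+:9]([O-:2])=[CH:1]/C1CC1` and the alkene `CO[CH:4]=[CH2:5]`. In the nitrone, C1 carries the cyclopropyl ring and is double-bonded to N9, which carries a methyl group and O2. In the alkene, C4 carries the methoxy group and C5 is the methylene end. Every path joins C1 and O2 to the two alkene carbons, so a five-membered ring closes. Two bonds form in each case, and C1-N9 and C4-C5 each drop to a single bond.

The fork lies in how the two ends meet. One connection forms C1-C4 and O2-C5, as drawn here for the endo substituted carbon at carbon path: `C/[N+:9]([O-:2])=[CH:1]/C1CC1.CO[CH:4]=[CH2:5]>>CO[C@H:4]1[C@H:1](C2CC2)[N:9](C)[O:2][CH2:5]1`. The other connection forms C1-C5 and O2-C4. Each connection appears twice, once endo and once exo, and the products differ: `CO[C@@H]1CON(C)[C@H]1C1CC1` on the endo substituted carbon at carbon path, `CO[C@H]1C[C@@H](C2CC2)N(C)O1` on the exo substituted carbon at oxygen path, `CO[C@H]1CON(C)[C@H]1C1CC1` on the exo substituted carbon at carbon path and `CO[C@H]1C[C@H](C2CC2)N(C)O1` on the endo substituted carbon at oxygen path. Which connection has the lower barrier? How much does endo against exo count within a connection? And what sets the four transition states apart?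

At each transition state the reacting atoms form a ring of five atoms. For the progress of the bonds, bond orders are Wiberg bond orders in the IAO basis and charges are IAO charges, at B3LYP-D3(BJ)/def2-SVP. On the connection through C1-C4 and O2-C5, on average the two forming bonds stand at 42% of their change in bond order at the transition state of the endo substituted carbon at carbon path, and on average the two forming bonds stand at 45% of their change in bond order at the transition state of the exo substituted carbon at carbon path. On the connection through C1-C5 and O2-C4, on average the two forming bonds stand at 36% of their change in bond order at the transition state of the exo substituted carbon at oxygen path, and on average the two forming bonds stand at 37% of their change in bond order at the transition state of the endo substituted carbon at oxygen path. In the calculation, the transition state of the endo substituted carbon at carbon path is central, and the transition state of the exo substituted carbon at carbon path is central. For the remaining pair, the transition state of the exo substituted carbon at oxygen path is early, and the transition state of the endo substituted carbon at oxygen path is early.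

The heights come next. The level is ωB97M-V/def2-TZVP//B3LYP-D3(BJ)/def2-SVP in the gas phase, the energies are given in electronic energy and a barrier is counted from the separated molecules, unless something else is named. In the calculation, in rising order of the barrier in electronic energy above the separated molecules at ωB97M-V/def2-TZVP//B3LYP-D3(BJ)/def2-SVP in the gas phase: the exo substituted carbon at oxygen path, 12.3 kcal/mol; the endo substituted carbon at oxygen path, 13.7 kcal/mol; the endo substituted carbon at carbon path, 19.5 kcal/mol; the exo substituted carbon at carbon path, 23.3 kcal/mol. Within the connection that forms O2-C4, the barrier in electronic energy above the separated molecules at ωB97M-V/def2-TZVP//B3LYP-D3(BJ)/def2-SVP in the gas phase of the endo substituted carbon at oxygen path lies 1.4 kcal/mol above that of the exo substituted carbon at oxygen path. For these two, the exo substituted carbon at oxygen path is favoured over the endo substituted carbon at oxygen path, of the paths computed. Across the two connections, the barrier in electronic energy above the separated molecules at ωB97M-V/def2-TZVP//B3LYP-D3(BJ)/def2-SVP in the gas phase of the exo substituted carbon at oxygen path lies 7.2 kcal/mol below that of the endo substituted carbon at carbon path. The series as computed spans a range of 11.0 kcal/mol between the lowest and the highest value of the barrier in electronic energy above the separated molecules at ωB97M-V/def2-TZVP//B3LYP-D3(BJ)/def2-SVP in the gas phase in the series.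

With the barriers in place, the transition states can be set beside one another. How evenly do the two new bonds come in? In rising order of the synchronicity at the transition state: the exo substituted carbon at oxygen path, 0.84, and the endo substituted carbon at oxygen path, 0.85, about the same; the endo substituted carbon at carbon path, 0.96, and the exo substituted carbon at carbon path, 0.98, about the same. Does the share of change in bond order at the transition state go along with the barrier here? Among the four paths, in every pair that differs in both, the lower barrier in electronic energy above the separated molecules at ωB97M-V/def2-TZVP//B3LYP-D3(BJ)/def2-SVP in the gas phase goes with the smaller mean share of their change in bond order that the two forming bonds have made at the transition state; in three further pairs the barrier differs though that share does not. Now the charges at the transition state. In rising order of the charge on O2 at the transition state: the exo substituted carbon at oxygen path, -0.51 e, and the endo substituted carbon at oxygen path, -0.50 e, about the same; the endo substituted carbon at carbon path, -0.42 e, and the exo substituted carbon at carbon path, -0.42 e, about the same. Turning to C1, in rising order of the charge on C1 at the transition state: the endo substituted carbon at carbon path, -0.05 e, and the exo substituted carbon at carbon path, -0.04 e, about the same; the endo substituted carbon at oxygen path, -0.01 e, and the exo substituted carbon at oxygen path, -0.01 e, about the same. The alkene carbons carry 0.01 e on C4 at the transition state of the endo substituted carbon at carbon path and -0.25 e on C5. The same atoms carry -0.36 e on C5 at the transition state of the exo substituted carbon at oxygen path and 0.12 e on C4. Does the charge on O2 go along with the barrier here? Among the four paths, in every pair that differs in both, the lower barrier in electronic energy above the separated molecules at ωB97M-V/def2-TZVP//B3LYP-D3(BJ)/def2-SVP in the gas phase goes with the more negative charge on O2 at the transition state; in two further pairs the barrier differs though that charge does not. Last come the reaction energies. In rising order of the reaction energy in electronic energy between the separate, relaxed molecules of the two sides at ωB97M-V/def2-TZVP//B3LYP-D3(BJ)/def2-SVP in the gas phase: the exo substituted carbon at oxygen path, -37.7 kcal/mol, and the endo substituted carbon at oxygen path, -37.3 kcal/mol, about the same; the endo substituted carbon at carbon path, -27.7 kcal/mol; the exo substituted carbon at carbon path, -25.5 kcal/mol. Does the reaction energy go along with the barrier here? Among the four paths, in every pair that differs in both, the lower barrier in electronic energy above the separated molecules at ωB97M-V/def2-TZVP//B3LYP-D3(BJ)/def2-SVP in the gas phase goes with the lower reaction energy between the separate, relaxed molecules of the two sides; in one further pair the barrier differs though the reaction energy does not.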